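The ring in which the bonds change has five atoms at the saddle point of the step `CC[C:6](C(=O)OC)=[N+:3]=[N-:5].OC[C:9]#[CH:8]>>CC[C@:6]1(C(=O)OC)[N:3]=[N:5][C:9](CO)=[CH:8]1`. Read round it, these atoms are C6, N3, N5, C9 and C8.

The step drawn here, read from left to right, is a 1,3-dipolar cycloaddition of a diazo compound to an alkyne.

What do the drawn structures say about those atoms? C6 carries an ethyl group and the methyl ester group, and it is double-bonded to N3. N3 bears a positive formal charge and N5 a negative one. On the other molecule, C9 bears the hydroxymethyl group and is triple-bonded to C8, the end that holds a hydrogen. Two bonds form, C6-C8 and N5-C9, so the ring closes. C6-N3 drops to a single bond in the same step, and C8-C9 drops to a double bond.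

Where was the saddle point located? It was optimised at B3LYP-D3(BJ)/def2-SVP, as were the minima on both sides, and every other level named below is a single point on those geometries. At the saddle point the non-reacting carbonyl group on C6 is s-trans.

How high is the barrier, and how far does the number differ from level to level? For the energies that come next, the level is B3LYP-D3(BJ)/def2-SVP in the gas phase, the energies are given in electronic energy and a barrier is counted from the separated molecules, unless something else is named. The optimised structures give an 11.2 kcal/mol barrier in electronic energy above the separated molecules at B3LYP-D3(BJ)/def2-SVP in the gas phase.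

What do the other levels say of this saddle point? A single point with a second basis set yields a 14.7 kcal/mol barrier in electronic energy above the separated molecules at B3LYP-D3(BJ)/def2-TZVP//B3LYP-D3(BJ)/def2-SVP in the gas phase. A second functional on the original basis set gives a 10.4 kcal/mol barrier in electronic energy above the separated molecules at PBE0-D3(BJ)/def2-SVP//B3LYP-D3(BJ)/def2-SVP in the gas phase. Two remaining levels share a third functional and differ in basis set. One of them comes to a 13.6 kcal/mol barrier in electronic energy above the separated molecules at M06-2X/6-31G(d)//B3LYP-D3(BJ)/def2-SVP in the gas phase. The other comes to a 15.4 kcal/mol barrier in electronic energy above the separated molecules at M06-2X/6-311+G(d,p)//B3LYP-D3(BJ)/def2-SVP in the gas phase.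

What separates the two ends of the step, the molecules on the left and the product on the right? The optimised structures give a -48.1 kcal/mol reaction energy in electronic energy between the separate, relaxed molecules of the two sides at B3LYP-D3(BJ)/def2-SVP in the gas phase. The second basis set yields a -41.4 kcal/mol reaction energy in electronic energy between the separate, relaxed molecules of the two sides at B3LYP-D3(BJ)/def2-TZVP//B3LYP-D3(BJ)/def2-SVP in the gas phase. The second functional gives a -56.6 kcal/mol reaction energy in electronic energy between the separate, relaxed molecules of the two sides at PBE0-D3(BJ)/def2-SVP//B3LYP-D3(BJ)/def2-SVP in the gas phase. From the pair of levels with the third functional come a -53.7 kcal/mol reaction energy in electronic energy between the separate, relaxed molecules of the two sides at M06-2X/6-31G(d)//B3LYP-D3(BJ)/def2-SVP in the gas phase and a -48.1 kcal/mol reaction energy in electronic energy between the separate, relaxed molecules of the two sides at M06-2X/6-311+G(d,p)//B3LYP-D3(BJ)/def2-SVP in the gas phase.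

Each barrier can now be set against the one from the level of the geometry, and the levels come in the same order. With the second basis set, from B3LYP-D3(BJ)/def2-SVP to B3LYP-D3(BJ)/def2-TZVP//B3LYP-D3(BJ)/def2-SVP the barrier, counted from the separated molecules, rises by 3.5 kcal/mol; both barriers are in electronic energy in the gas phase. With the second functional, from B3LYP-D3(BJ)/def2-SVP to PBE0-D3(BJ)/def2-SVP//B3LYP-D3(BJ)/def2-SVP the barrier, counted from the separated molecules, moves by 0.8 kcal/mol: the two values count as about the same; both barriers are in electronic energy in the gas phase. Then comes the pair with the third functional. For its first member, from B3LYP-D3(BJ)/def2-SVP to M06-2X/6-31G(d)//B3LYP-D3(BJ)/def2-SVP the barrier, counted from the separated molecules, rises by 2.4 kcal/mol; both barriers are in electronic energy in the gas phase. For its second member, from B3LYP-D3(BJ)/def2-SVP to M06-2X/6-311+G(d,p)//B3LYP-D3(BJ)/def2-SVP the barrier, counted from the separated molecules, rises by 4.2 kcal/mol; both barriers are in electronic energy in the gas phase.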